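The forecaster could see the structures and the bonds that change; it could see no computed number. The reaction as drawn is `[CH2:3]=[NH+:1][CH2-:6].C[C:5](C)=[CH:9]C(F)(F)F>>C[C:5]1(C)[CH2:3][NH:1][CH2:6][C@@H:9]1C(F)(F)F`.

The step drawn here, read from left to right, is a 1,3-dipolar cycloaddition of an azomethine ylide to an alkene.

Partner A is `[CH2:3]=[NH+:1][CH2-:6]`, which bears N1, C3 and C6, and partner B is `C[C:5](C)=[CH:9]C(F)(F)F`, which bears C5 and C9. C5 bears two methyl groups, and C9 bears the trifluoromethyl group. Two new bonds form, C3-C5 and C6-C9, and a ring of five atoms closes through N1.

How high should the barrier be? The forecaster reasoned that the ylide was a very reactive dipole with small intrinsic barriers toward simple alkenes. It argued that the trifluoromethyl group on C9 would lower the empty orbital of the alkene and keep the barrier low. The forecaster thought that the two methyl groups on C5 would push the barrier up somewhat. It concluded that the balance of these effects would set the height.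

Would the two new bonds grow evenly? The forecaster reasoned that a bond to the more substituted C5 would develop later. It expected C3-C5 to be the longer partial bond. The forecaster thought that C6 would advance further toward C9 with its trifluoromethyl group.

What should the transition state look like? The forecaster reasoned that a strongly exothermic step with a low barrier should have an early transition state, with both new bonds still long.

The lengths come first. The optimised saddle point has a C3-C5 distance of 2.51 Å at the transition state. The forecast of 2.40 Å for C3-C5 was 0.11 Å too short, which counts as a hit.

The second new bond comes next, with a C6-C9 distance of 2.56 Å. The forecast of 2.15 Å for C6-C9 was 0.41 Å too short.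

Set side by side, C3-C5 at the transition state, 2.51 Å, is shorter than C6-C9, 2.56 Å. The closed ring then has a C3-C5 distance of 1.55 Å at the product end of the path and a C6-C9 distance of 1.56 Å.

What does the step cost, and what does it pay? Energies are given in electronic energy at ωB97M-V/def2-TZVP//B3LYP-D3(BJ)/def2-SVP in the gas phase, unless something else is named, and a barrier is counted from the separated molecules. Over the whole step the calculation gives a -73.4 kcal/mol reaction energy in electronic energy between the separate, relaxed molecules of the two sides at ωB97M-V/def2-TZVP//B3LYP-D3(BJ)/def2-SVP in the gas phase.

Reaching the saddle point asks something of both molecules: the electronic distortion energy of partner A at B3LYP-D3(BJ)/def2-SVP in the gas phase, 4.6 kcal/mol, is smaller than that of partner B, 5.7 kcal/mol. Opposite this cost stands an electronic interaction energy of -16.1 kcal/mol between the two distorted partners at the transition state at B3LYP-D3(BJ)/def2-SVP in the gas phase.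

The climb out of the complex comes to a 3.6 kcal/mol barrier in electronic energy above the complex of the two partners at ωB97M-V/def2-TZVP//B3LYP-D3(BJ)/def2-SVP in the gas phase. From the separated molecules the computed figure is a -2.2 kcal/mol barrier in electronic energy above the separated molecules at ωB97M-V/def2-TZVP//B3LYP-D3(BJ)/def2-SVP in the gas phase. The blind forecast of 10.0 kcal/mol for the barrier in electronic energy above the separated molecules at ωB97M-V/def2-TZVP//B3LYP-D3(BJ)/def2-SVP in the gas phase was 12.2 kcal/mol too high.

Counted from the separated molecules this barrier is negative: the two first bind to a complex 5.8 kcal/mol below them, and the saddle point still lies below where they started.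

One question remains, the look of the transition state. The bond orders are of Wiberg's kind, in the IAO basis and the charges are IAO charges, at B3LYP-D3(BJ)/def2-SVP. The two new bonds show C3-C5 with a bond order of 0.22 at the transition state and C6-C9 with a bond order of 0.19. In the same structure the calculation has C3-N1 with a bond order of 1.35, N1-C6 with a bond order of 1.38 and C5-C9 with a bond order of 1.61.

In terms of progress, C3-C5 stands at 23% of its change in bond order, and C6-C9 stands at 20% of its change in bond order. C3-C5 and C6-C9 are about equally far along at the transition state. The two forming bonds have made 21% of their change in bond order on average at the transition state. The blind forecast that the transition state would be early holds: this is an early transition state.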